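`CO[C@H:2]1[CH:8]=[C:1](C=O)[C:4]1=O>>CO/[CH:2]=[CH:8]\[C:1](C=O)=[C:4]=O`

`CO[C@H:2]1[CH:8]=[C:1](c2cccnc2)[C:4]1=O>>CO/[CH:2]=[CH:8]\[C:1](c1cccnc1)=[C:4]=O`

Taken from left to right as drawn, the one reaction is an electrocyclic ring opening of a cyclobutenone to a vinylketene and so is the other.

Both reactions share one frame on the left-hand side: a four-membered ring of C1, C8, C2 and C4, with a methoxy group on C2, a ketone oxygen on C4 and a double bond between C1 and C8. The right-hand side of each is an open chain that runs from the methoxy group through C2, C8 and C1 to C4, and C4 now stands in a ketene end with its oxygen. The C4-C2 bond breaks, and with it the ring is gone. The C8-C2 bond rises to a double bond, the C1-C8 bond drops to a single bond, and the C4-C1 bond rises to a double bond. The formyl member carries a formyl group on C1. The 3-pyridyl member carries a pyridine ring on C1, joined through a ring carbon that is separated from the ring nitrogen by one carbon. On the left-hand side, this group sits on a ring atom flanked by C8 and C4. On the right-hand side, it sits on the same atom, now a chain atom flanked by C8 and C4. C1 is itself an atom whose bonds change, so on both sides the group stands directly on such an atom.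

Reaction energies are ranked with their signs, the more negative being the lower, and not ranked at 1.0 kcal/mol or less apart; structures are not part of the comparison: reactants and products are the gas-phase ones in both media; for both members the reaction energy is taken between the reactant and the product, each at its lowest located minimum, right-hand side less left-hand side; the reaction energies compared are electronic ones, from the single level B3LYP-D3(BJ)/def2-SVP. In the gas phase the reaction energy of the formyl member is -19.8 kcal/mol and that of the 3-pyridyl member -4.5 kcal/mol: the formyl member is lower in reaction energy by 15.3 kcal/mol. The formyl member's reaction energy in a conductor-like polarizable continuum model of toluene amounts to -19.1 kcal/mol, the 3-pyridyl member's to -4.0 kcal/mol; the difference comes to 15.1 kcal/mol, and the lower value belongs to the formyl member. On paper, the 3-pyridyl member's reaction forwards and the formyl member's backwards add up to an exchange, whose energy is the 3-pyridyl member's reaction energy less the formyl member's. The formyl member's reaction energy shifts by +0.7 kcal/mol between the gas phase and the conductor-like model of toluene; the 3-pyridyl member's shifts by +0.5 kcal/mol: the difference goes from +15.3 kcal/mol to +15.1 kcal/mol, a change of 0.2 kcal/mol. In this class, where 275 pairs of 256 reactions are counted, a reaction energy shifts by 1.0 kcal/mol in the median, a difference by 0.3 kcal/mol (sizes only); eight in ten differences change by 0.5 kcal/mol at most; ranking is possible in the gas phase for 198 pairs: in the conductor-like model of toluene the ranking comes out the same in 188, opposite in none, too close to call in 10; that count includes this pair. If a further pair from the class is to be judged, take the difference as it stands in the gas phase and use that value in the conductor-like model of toluene: eight pairs out of ten stay within 0.5 kcal/mol; in 188 of the 198 ranked pairs the lower member stays the same; the 0.3 kcal/mol of a difference compares with 1.0 kcal/mol for a reaction energy on its own: at least double; the 0.5 kcal/mol reflects how the differences scatter, not how accurate the continuum model is. Carried over unchanged, this pair's difference would be off by 0.2 kcal/mol, within the 0.5 kcal/mol allowed; in the gas phase as in the conductor-like model of toluene, the lower reaction energy belongs to the formyl member.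

How often such an estimate holds was counted on some computed cases of the class; for further cases it may hold less often.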